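How does this ring rearrange, which bonds change, and how high is the climb?

Let us start patiently with the drawing: `CO[C:9](=O)[C@@:5]1(C)[CH:4]=[CH:3][C:2](OC(C)=O)=[CH:6]1>>CO[C:9](=O)[C@@H:4]1[C:5](C)=[CH:6][C:2](OC(C)=O)=[CH:3]1`. The ring has five carbons. On the left, C5 is quaternary: it carries a methyl group and the ester group, whose carbonyl carbon is C9. Its ring neighbours are C4, which bears a hydrogen, and C6. C4 is double-bonded to C3, C2 is double-bonded to C6, and C2 carries the acetoxy group. On the right, C9 is bonded to C4, which keeps its hydrogen, and C5 holds the methyl group alone. So C9-C4 forms and C9-C5 breaks. Around the ring, C5-C6 rises to a double bond and C3-C2 rises to a double bond, while C4-C3 drops to a single bond and C2-C6 drops to a single bond.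

The step drawn here, read from left to right, is a [1,5]-sigmatropic shift of an acyl group around a cyclopentadiene ring.

The forecaster reasoned that both bond changes belonged to one event. It expected the two bonds to change together, in a single stage with no intermediate along the way. The forecaster reasoned that trading a quaternary carbon for a trisubstituted alkene should make the step downhill, and that the transition state should therefore be early. The forecaster judged that the ester group should move more easily than an alkyl group would, because its carbonyl carbon would take up density from the diene. It expected the barrier to stay under that of an alkyl shift.

In what comes next, energies are given in electronic energy at B3LYP-D3(BJ)/def2-SVP in the gas phase, unless something else is named, and a barrier is counted from the minimum at the reactant end of the path. Bond orders are Wiberg bond orders in the IAO basis.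

Now watch C9-C4 and C9-C5 along the path. 23% into the stretch of the path in which the bonds change, the electronic energy at B3LYP-D3(BJ)/def2-SVP in the gas phase stands at 16.7 kcal/mol above the minimum at the reactant end of the path; C9-C4 is 2.09 Å long (bond order 0.13), C9-C5 is 1.66 Å long (0.78).

Where does the transition state lie? The transition state lies at 49% of the stretch of the path in which the bonds change. The blind forecast that the transition state would be early does not hold: the two forming and breaking bonds have made 50% of their change in bond order at the transition state, on average: by that measure (under 40% early, over 60% late) it is central; where it lies on the way, in per cent of the stretch, is another measure.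

How high is the climb? The calculation gives a barrier of 30.8 kcal/mol in electronic energy above the minimum at the reactant end of the path at ωB97M-V/def2-TZVP//B3LYP-D3(BJ)/def2-SVP in the gas phase. Beside it stands a barrier of 28.3 kcal/mol in electronic energy above the minimum at the reactant end of the path at B3LYP-D3(BJ)/def2-SVP in the gas phase. The blind forecast of 26.0 kcal/mol for the barrier in electronic energy above the minimum at the reactant end of the path at B3LYP-D3(BJ)/def2-SVP in the gas phase came out 2.3 kcal/mol too low.

Do C9-C4 and C9-C5 change together, or one after the other? C9-C4 is half changed at 51% of the stretch of the path in which the bonds change, and C9-C5 is half changed at 48% of that stretch. The blind forecast that the two bonds would change together along the path is left without a verdict here.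

Now the shape of the path as a whole. The forecast that the path would run in one stage holds: the path has a single stage.

Again, watch the atoms C9, C4 and C5. 98% into the stretch of the path in which the bonds change, the electronic energy at B3LYP-D3(BJ)/def2-SVP in the gas phase stands at 7.0 kcal/mol above the minimum at the reactant end of the path; C9-C4 is 1.55 Å long (bond order 0.89), C9-C5 is 2.24 Å long (0.06). The point at 98% of that stretch is not the path's end: its energy stands 9.3 kcal/mol above the minimum at the product end of the path. The step has a -2.3 kcal/mol reaction energy in electronic energy between the minima at the two ends of the path at B3LYP-D3(BJ)/def2-SVP in the gas phase.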